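One bond has to be made in `C[C:3](=[CH2:9])[CH-:6][N+:4](c1ccccc1Cl)=[CH2:2]>>C[C:3]1=[CH:6][N:4](c2ccccc2Cl)[CH2:2][CH2:9]1`: C2-C9 forms, and no bond has to break as drawn. In the same step N4-C2 drops to a single bond, C3-C9 drops to a single bond, and C6-C3 rises to a double bond. Read along the open chain, the atoms run C2, N4, C6, C3, C9, with C2 and C9 as its two methylene ends. The methyl group stands on C3, the chlorophenyl group on N4. The positive formal charge on N4 and the negative one on C6 are gone on the right-hand side. The product carries a five-membered ring with one nitrogen in it.

As drawn, from left to right, this step is a 1,5-electrocyclisation of a C-vinyl azomethine ylide.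

A sceptic needs to know several things about this step. How high is the saddle point between the two ends? Does that height stay put when the method changes and the structures do not? Does it move in a solvent? And where does the step end?

Before any height can be quoted, the terms have to be fixed: energies are given in electronic energy at ωB97M-V/def2-TZVP//B3LYP-D3(BJ)/def2-SVP in the gas phase, unless something else is named, and a barrier is counted from the reactant at its lowest located minimum. On those terms the calculation finds an 8.8 kcal/mol barrier at ωB97M-V/def2-TZVP//B3LYP-D3(BJ)/def2-SVP in the gas phase, in electronic energy, above the reactant at its lowest located minimum.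

That is one number from one method. What do the same structures give under the other methods at hand? With the saddle point and the minima on both sides kept as optimised at B3LYP-D3(BJ)/def2-SVP, the barrier in electronic energy above the reactant at its lowest located minimum in the gas phase comes to 8.8 kcal/mol at B3LYP-D3(BJ)/def2-SVP, 9.9 kcal/mol at B3LYP-D3(BJ)/def2-TZVP, 9.0 kcal/mol at M06-2X/6-311+G(d,p), 9.3 kcal/mol at ωB97X-D/6-311+G(d,p) and 8.8 kcal/mol at ωB97M-V/def2-TZVP.

Each of those figures can be set against the method that produced the geometries. Set against B3LYP-D3(BJ)/def2-SVP, B3LYP-D3(BJ)/def2-TZVP//B3LYP-D3(BJ)/def2-SVP raises the barrier, counted from the reactant at its lowest located minimum, by 1.1 kcal/mol, both in electronic energy in the gas phase. The next comparison runs the same way: set against B3LYP-D3(BJ)/def2-SVP, M06-2X/6-311+G(d,p)//B3LYP-D3(BJ)/def2-SVP moves the barrier, counted from the reactant at its lowest located minimum, by 0.2 kcal/mol, which counts as about the same, both in electronic energy in the gas phase. One more comparison stands beside these: set against B3LYP-D3(BJ)/def2-SVP, ωB97X-D/6-311+G(d,p)//B3LYP-D3(BJ)/def2-SVP moves the barrier, counted from the reactant at its lowest located minimum, by 0.5 kcal/mol, which counts as about the same, both in electronic energy in the gas phase.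

What remains for the barrier is the medium around the structures. Acetonitrile comes first: the barrier, counted from the reactant at its lowest located minimum, moves by 0.3 kcal/mol, which counts as about the same, on the way from the gas phase into a conductor-like polarizable continuum model of acetonitrile, at B3LYP-D3(BJ)/def2-SVP, in electronic energy, and the barrier, counted from the reactant at its lowest located minimum, moves by 0.3 kcal/mol, which counts as about the same, on the way from the gas phase into the SMD (solvation model based on density) continuum model of acetonitrile, at B3LYP-D3(BJ)/def2-SVP, in electronic energy. Toluene comes next: the barrier, counted from the reactant at its lowest located minimum, moves by 0.2 kcal/mol, which counts as about the same, on the way from the gas phase into a conductor-like polarizable continuum model of toluene, at B3LYP-D3(BJ)/def2-SVP, in electronic energy, and the barrier, counted from the reactant at its lowest located minimum, moves by 0.3 kcal/mol, which counts as about the same, on the way from the gas phase into the SMD (solvation model based on density) continuum model of toluene, at B3LYP-D3(BJ)/def2-SVP, in electronic energy.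

Where does the step lead, then? The step ends with a reaction energy of -48.4 kcal/mol at ωB97M-V/def2-TZVP//B3LYP-D3(BJ)/def2-SVP in the gas phase, in electronic energy, between the minima at the two ends of the path. The geometry's own method gives a reaction energy of -44.1 kcal/mol at B3LYP-D3(BJ)/def2-SVP in the gas phase, in electronic energy, between the minima at the two ends of the path.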